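The forecaster could see the structures and the bonds that change, and it could see no number from the calculation. The reaction as drawn is `C(n1c2c(c(C[C:6]([O-:3])=O)c1)cccc2)c1cccc(c1)[N+]([O-])=O.[CH3:1][Br:4]>>C(c1cn(Cc2cccc(c2)[N+]([O-])=O)c2ccccc12)[C:6]([O:3][CH3:1])=O.[Br-:4]`. What happens here is a substitution of halide by a carboxylate. The substrate carries its carboxylate on C6, which sits on a methylene group on the indole ring, and the ring nitrogen carries a nitrobenzyl group. The other partner is the bromomethane. Between the two sides O3-C1 forms and C1-Br4 breaks, and bromide leaves.

The forecaster reasoned that C1 was open to attack and that bromide was a good leaving group. The forecaster thought that charge shared over two oxygens would make the attacking oxygen a weaker nucleophile. The forecaster expected a step that releases energy, because a stable ester forms and bromide is a much weaker base than the carboxylate. The forecaster expected this release to bring the barrier down. It reasoned that the transition state would be somewhat early, with C1-Br4 stretched and O3-C1 long compared with its length in the product.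

Now to the calculation. Both energies and geometries come from OrbMol v2, a neural network potential. Gas-phase electronic energy is meant, counted from the two partners' complex, if nothing else is said. For this step the computation gives a barrier that comes to 12.3 kcal/mol. The blind forecast of 10.0 kcal/mol for the barrier came out 2.3 kcal/mol too low. The barrier comes from one initial conformer.

Next, the look of the saddle point. GFN2-xTB supplied both the charges and the Wiberg bond orders. The saddle point carries a bond order of 0.32 for O3-C1 at the saddle point and a bond order of 0.58 for C1-Br4. Beside them stands a bond order of 1.38 for C6-O3. As for charge, the substrate has given up charge at the transition state, and the bromomethane has taken up charge at the transition state.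

For the new bond, the product has O3-C1 at 1.44 Å at the end of the path, and the saddle point shows O3-C1 measuring 2.03 Å at the saddle. The forecast of 2.03 Å for O3-C1 came out right to the printed digit. On the bromine side, the reactant has C1-Br4 of length 1.96 Å in the path's first minimum, and the saddle point shows a C1-Br4 length of 2.36 Å at the transition state. The forecast of 2.31 Å for C1-Br4 proved 0.05 Å too short. The potential was fitted to ωB97M-V with def2-TZVPD.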